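The bonds to be made and broken are named by the atom labels of `C[CH2:4][CH:1](C)[CH:9](N)[CH:7]=O>>C/[CH:1]=[CH:9]/N.C[CH2:4][CH:7]=O`. The steps of one class all share one pattern of changing bonds between the same elements; in this step a carbon-carbon bond forms, two carbon-carbon bonds break and a carbon-carbon single bond becomes a double bond; the members are steps that start from one molecule, taken from two public data sets and computed anew. Membership goes by the changing bonds and by which of them share an atom, not by what else the molecule bears; the largest member has 10 non-hydrogen atoms.

In this step C4-C7 forms, C9-C7 breaks, C1-C4 breaks and C9-C1 rises to a double bond. The reactant, `C[CH2:4][CH:1](C)[CH:9](N)[CH:7]=O`, is an open-chain amino aldehyde. C7 is the aldehyde carbon: it bears a hydrogen and a double bond to oxygen, and its single bond to carbon runs to C9. C9 bears an amino group and a hydrogen besides its bonds to C7 and C1. C1 bears a methyl group and a hydrogen besides its bonds to C9 and C4. C4 is the methylene carbon of an ethyl group, bonded to C1 and to the methyl carbon of that group. C1 and C9 each carry four different substituents, and the drawing assigns a configuration to neither. At the saddle point the reacting atoms C1, C4, C7 and C9 form a ring of four atoms. The step yields two molecules from one. In `C/[CH:1]=[CH:9]/N`, C1 bears a methyl group and a hydrogen, C9 bears an amino group and a hydrogen, and the methyl and amino groups stand trans across the new double bond as drawn. In `C[CH2:4][CH:7]=O`, which is propanal, the aldehyde carbon C7 now bears the ethyl group through C4.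

The two barriers are taken from the minimum at the reactant end of the path; one level serves throughout, B3LYP-D3(BJ)/def2-SVP, for geometries and harmonic frequencies too; free energies are for an ideal gas at 1 atm, 298.15 K; in this class one molecule passes through the saddle point. A free energy of activation holds more than the electronic barrier: the changes in zero-point energy and thermal enthalpy, and the entropy change times minus the temperature. This step's barrier is 81.7 kcal/mol in electronic energy and 79.5 kcal/mol in free energy: a correction of -2.2 kcal/mol. Four in five of 406 counted steps of the class show a correction from -3.5 kcal/mol to -1.0 kcal/mol, median -2.1 kcal/mol; this step's correction lies inside that range. The rule to carry over: electronic barrier less 2.1 kcal/mol gives the barrier in free energy, within 1.4 kcal/mol for at least four in five counted steps. Applied here the rule yields 79.6 kcal/mol, the calculation 79.5 kcal/mol; that leaves 0.1 kcal/mol, which is inside the margin.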